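Read this reaction with me, `C=[C:4]1[N-:1][N@H+:6]1[CH2:5]C>>C=[C:4]1[N:1]([CH2:5]C)[NH:6]1`, and name the bonds that have to be made and broken: C5-N1 forms and C5-N6 breaks. The steps classed with this one are steps that start from one molecule, taken from two public data sets and computed anew; they share one pattern of bonds with it: a carbon-nitrogen bond forms and a carbon-nitrogen bond breaks. For the class it counts which bonds change and which of them share an atom, nothing else in the molecule; no member has more than 9 non-hydrogen atoms.

What is the reactant? It is a three-membered ring of C4, N1 and N6, in which the two nitrogens are bonded to each other and each is bonded to C4. Outside the ring, C4 carries a methylene group through a carbon-carbon double bond. Now look at the two nitrogens. N1 bears the formal negative charge and has only its two ring bonds. N6 bears the formal positive charge, and beyond its two ring bonds it has a hydrogen and an ethyl group, attached through C5, the methylene carbon of that group. Which atom do the two changing bonds share? They share C5, the one carbon that changes its nitrogen partner. Where do those two nitrogens stand in the ring? You can see that they are direct neighbours. What is new in the product? N1 bears the ethyl group, N6 bears a hydrogen as its one substituent outside the ring, and both nitrogens are neutral.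

Measured from the minimum at the reactant end of the path, the two barriers share one level, B3LYP-D3(BJ)/def2-SVP in the gas phase, which also gave geometries and harmonic frequencies; in this class one molecule passes through the saddle point. To the electronic barrier is added the change in zero-point energy, the energy that a molecule's vibrations keep even at absolute zero. This step's barrier is 61.6 kcal/mol in electronic energy and 58.9 kcal/mol with zero-point energy: a correction of -2.7 kcal/mol. In the 49 steps counted for this class the median correction is -2.2 kcal/mol, four in five from -3.1 kcal/mol to -1.4 kcal/mol; this step's correction lies inside that range. A margin of 0.9 kcal/mol around the electronic barrier less 2.2 kcal/mol took in at least four in five of these steps: keep it for a further step. On this step the rule predicts 59.4 kcal/mol, the calculation finds 58.9 kcal/mol, 0.5 kcal/mol away, inside the margin.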